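`Clc1cccc([C:4]#[N+:7][O-:2])c1.COC[C:1]#[CH:5]`

What does swapping the methyl group for a methoxymethyl group do to this ring closure?

Start with what stays the same. Both reactions use the same partner, `[O-:2][N+:7]#[C:4]c1cccc(Cl)c1`, and in it the chain C4, N7, O2 hangs on a chlorinated benzene ring. Both use a triple bond between C1 and C5, with a hydrogen on C5. Drawn for the methoxymethyl member, the reaction is `Clc1cccc([C:4]#[N+:7][O-:2])c1.COC[C:1]#[CH:5]>>COC[c:1]1[o:2][n:7][c:4](-c2cccc(Cl)c2)[cH:5]1`. In both members two bonds form, C4-C5 and O2-C1, and the product is a five-membered ring of O2, N7, C4, C5 and C1. The triple bond C5-C1 ends up inside that ring.

The one difference is the group on C1: a methyl group in one member, a methoxymethyl group in the other. C1 gains a bond, O2-C1, and the group sits directly on that atom. The oxygen of the methoxymethyl group stands one carbon away from C1. Three questions are open. What happens to the barrier? What happens at the transition state, at O2-C1 beside the group and at C4-C5 on the other carbon? And what happens to the energy of the whole step?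

Take the barrier. The level is ωB97M-V/def2-TZVP//B3LYP-D3(BJ)/def2-SVP in the gas phase, the energies are given in electronic energy and a barrier is counted from the separated molecules, unless something else is named. In the calculation, from the methyl member to the methoxymethyl member the barrier in electronic energy above the separated molecules at ωB97M-V/def2-TZVP//B3LYP-D3(BJ)/def2-SVP in the gas phase goes down by 1.7 kcal/mol, from 14.6 kcal/mol to 12.9 kcal/mol.

Now look at each transition state. The group stands on C1, and the bond to ask about is O2-C1, then C4-C5. Bond orders are Wiberg bond orders in the IAO basis, at B3LYP-D3(BJ)/def2-SVP. How far has each new bond come in each member, and how evenly do the two bonds share the change? The two members are about the same in the mean share of their change in bond order that the two forming bonds have made, the share of its change in bond order that C4-C5 has made, the share of its change in bond order that O2-C1 has made and the synchronicity, all at the transition state. And where on the path does each saddle point stand? Here, the transition state is early in both members.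

Next, look at where the step ends, with the new ring closed and the group still on C1. For the two products, the reaction energy in electronic energy between the separate, relaxed molecules of the two sides at ωB97M-V/def2-TZVP//B3LYP-D3(BJ)/def2-SVP in the gas phase for the methyl member, -86.1 kcal/mol, and that for the methoxymethyl member, -86.7 kcal/mol, are about the same.

One comparison remains, with the barriers taken at the level used for the geometries. The barrier in electronic energy above the separated molecules at B3LYP-D3(BJ)/def2-SVP in the gas phase for the methyl member, 10.4 kcal/mol, is higher than that for the methoxymethyl member, 8.7 kcal/mol.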